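`CC[N-:1]/[N+:4](C)=[N:5]/C.C/[CH:9]=[CH:8]\C`

N1 carries an ethyl group and a formal negative charge. N4, the middle atom, carries a methyl group and the formal positive charge. N5, joined to N4 by a double bond, carries a second methyl group. On the alkene, C8 and C9 are the two ends of the double bond, and each carries one methyl group. The step as drawn: `CC[N-:1]/[N+:4](C)=[N:5]/C.C/[CH:9]=[CH:8]\C>>CC[N:1]1[N:4](C)[N:5](C)[C@@H:9](C)[C@H:8]1C`. As drawn, from left to right, this step is a 1,3-dipolar cycloaddition of an azimine to an alkene.

Two bonds form: N5-C9 and N1-C8. C9-C8 drops to a single bond in the same step, and N5-N4 drops to a single bond. The product has the chain N1, N4, N5, C9, C8 closed into a ring of five atoms, with no formal charge left. The saddle point on this path is the exo one, and there the reacting atoms form a ring of five atoms.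

That saddle point and the minima on both sides were optimised at B3LYP-D3(BJ)/def2-SVP, and every other level here is a single point on those geometries. How high is the barrier at each level? How far does the reaction energy differ from level to level? Here the level is B3LYP-D3(BJ)/def2-SVP in the gas phase, energies are told in electronic energy and a barrier is measured from the separated molecules, save where something else is named.

The first level keeps the basis set of the geometry's own level. With B3LYP-D3(BJ)/def2-SVP as the reference, B3LYP/def2-SVP//B3LYP-D3(BJ)/def2-SVP gives a barrier, counted from the separated molecules, that is 11.4 kcal/mol higher, in electronic energy in the gas phase. Next comes a different basis set, with the rest of the level kept. With B3LYP-D3(BJ)/def2-SVP as the reference, B3LYP-D3(BJ)/6-31G(d)//B3LYP-D3(BJ)/def2-SVP moves the barrier, counted from the separated molecules, by no more than 0.4 kcal/mol, in electronic energy in the gas phase: the two values count as about the same. Then a second functional on that same basis set. From B3LYP-D3(BJ)/def2-SVP to M06-2X/6-31G(d)//B3LYP-D3(BJ)/def2-SVP the barrier, counted from the separated molecules, moves by 0.0 kcal/mol: the two values count as about the same; both barriers are in electronic energy in the gas phase. Then that second functional on another basis set. With B3LYP-D3(BJ)/def2-SVP as the reference, M06-2X/def2-TZVP//B3LYP-D3(BJ)/def2-SVP gives a barrier, counted from the separated molecules, that is 4.6 kcal/mol higher, in electronic energy in the gas phase. Finally, the one remaining level. With B3LYP-D3(BJ)/def2-SVP as the reference, ωB97X-D/6-311+G(d,p)//B3LYP-D3(BJ)/def2-SVP gives a barrier, counted from the separated molecules, that is 4.3 kcal/mol higher, in electronic energy in the gas phase.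

Now the barriers themselves, in that same order, with the reference at the head. The barrier in electronic energy above the separated molecules in the gas phase, always with the saddle point and the minima on both sides as optimised at B3LYP-D3(BJ)/def2-SVP, comes to 15.4 kcal/mol at B3LYP-D3(BJ)/def2-SVP, 26.8 kcal/mol at B3LYP/def2-SVP, 15.0 kcal/mol at B3LYP-D3(BJ)/6-31G(d), 15.4 kcal/mol at M06-2X/6-31G(d), 20.0 kcal/mol at M06-2X/def2-TZVP and 19.7 kcal/mol at ωB97X-D/6-311+G(d,p).

Now the far end of the path, product against separated molecules, in the same order again. The calculation gives the step a reaction energy that comes to -30.7 kcal/mol in electronic energy between the separate, relaxed molecules of the two sides at B3LYP-D3(BJ)/def2-SVP in the gas phase. Next stands a reaction energy that comes to -20.0 kcal/mol in electronic energy between the separate, relaxed molecules of the two sides at B3LYP/def2-SVP//B3LYP-D3(BJ)/def2-SVP in the gas phase. Then comes a reaction energy that comes to -30.0 kcal/mol in electronic energy between the separate, relaxed molecules of the two sides at B3LYP-D3(BJ)/6-31G(d)//B3LYP-D3(BJ)/def2-SVP in the gas phase. The second functional brings a reaction energy that comes to -39.2 kcal/mol in electronic energy between the separate, relaxed molecules of the two sides at M06-2X/6-31G(d)//B3LYP-D3(BJ)/def2-SVP in the gas phase. On its other basis set the step shows a reaction energy that comes to -32.4 kcal/mol in electronic energy between the separate, relaxed molecules of the two sides at M06-2X/def2-TZVP//B3LYP-D3(BJ)/def2-SVP in the gas phase. The remaining level closes the series with a reaction energy that comes to -34.5 kcal/mol in electronic energy between the separate, relaxed molecules of the two sides at ωB97X-D/6-311+G(d,p)//B3LYP-D3(BJ)/def2-SVP in the gas phase.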